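Look at the groups around the reacting atoms in the reaction as drawn: `CC(C)[N+:6](=[CH2:1])[CH-:2][C:10](C)=[C:3](C)[CH3:4]>>CC(C)[N:6]([CH3:1])/[CH:2]=[C:10](/C)[C:3](C)=[CH2:4]`. The step drawn here, read from left to right, is a [1,6] shift of hydrogen from a methyl group, cis to the dipole on the far carbon of the vinyl group, to the methylene end of a vinyl azomethine ylide, giving an N-methyl-1-aminodiene. What do you see on the left side? The ylide is an open chain with a nitrogen, N6, that carries an isopropyl group and a formal positive charge. C1 is the methylene end, doubly bonded to N6. On the other side of the nitrogen stands C2, which bears one hydrogen and the formal negative charge. Next along the chain, C10 carries a methyl group, and C3 carries a methyl group of its own beside C4, the methyl group that holds H4. You can trace the reacting chain from C1 at one end to C4 at the other, with N6, C2, C10 and C3 between them. And on the right side? The aminodiene is a neutral molecule, with no formal charge on N6 or C2. Which bond is new? H4-C1 forms, and C1 becomes a methyl group on the nitrogen. Which bond is gone? H4-C4 breaks, and C4 becomes a methylene end. What happens along the chain? N6-C1 drops to a single bond. C10-C2 rises to a double bond. C3-C10 drops to a single bond, and C4-C3 rises to a double bond. The geometries, the harmonic frequencies and the energies all come from one level, B3LYP-D3(BJ)/def2-SVP in the gas phase; throughout this class one molecule becomes another; a reaction energy here is the product side's energy less the reactant side's, taken between the reactant and the product, each at its lowest located minimum. This step's reaction energy: -21.6 kcal/mol in electronic energy, -20.5 kcal/mol with zero-point energy; the correction is +1.1 kcal/mol. Zero-point energy is what vibrations hold even at absolute zero, and the correction is its change from the reactant side to the product side; as many molecules leave as entered, and what changes is how stiff the vibrations are. Over all 17,607 computed steps in which one molecule becomes another, whatever their class, none larger than 26 non-hydrogen atoms, the corrections have their median at 0.0 kcal/mol; -0.9 kcal/mol to +1.9 kcal/mol holds four in five; without a class to go by, the rule by the count of molecules gives the estimate: the electronic reaction energy itself, with a margin of 1.9 kcal/mol. Among 127 counted steps of this class the median correction is +1.0 kcal/mol; +0.6 kcal/mol to +1.6 kcal/mol holds four in five; this step lies inside that range. For a further step of the class: add 1.0 kcal/mol to its electronic reaction energy to obtain the one with zero-point energy; margin 0.6 kcal/mol (how far that range reaches from its median: at least four in five of the counted steps stay within that margin); both margins are on the correction between the two kinds of energy, neither on the level's own error; 0.6 kcal/mol on a median correction of 1.0 kcal/mol: more than half: what the class adds for a further step is the direction of the correction more than a number. On this step the rule by the count of molecules adds nothing: -21.6 kcal/mol against -20.5 kcal/mol computed, 1.1 kcal/mol apart, inside the count's margin of 1.9 kcal/mol. With the class known, -21.6 kcal/mol plus 1.0 kcal/mol comes to -20.6 kcal/mol, which leaves 0.1 kcal/mol to the computed -20.5 kcal/mol, inside the class's margin of 0.6 kcal/mol; on this step the class's rule is the closer of the two.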